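`c1ncc2c(c(O)c([C@@H](N3CCCCC3)c3ccc(F)cc3)cc2)[n:7]1.c1c([CH2:2][Br:4])ccc(F)c1`

N7-C2 and C2-Br4 are the two bonds at stake in `c1ncc2c(c(O)c([C@@H](N3CCCCC3)c3ccc(F)cc3)cc2)[n:7]1.c1c([CH2:2][Br:4])ccc(F)c1>>c1cc([C@H](c2ccc(cc2)F)N2CCCCC2)c(c2c1cnc[n+:7]2[CH2:2]c1ccc(cc1)F)O.[Br-:4]`. In the substrate N7 is a ring nitrogen with no formal charge; in the fluorobenzyl bromide C2 is the methylene carbon, bonded to Br4. N7-C2 forms and C2-Br4 breaks. In the products N7 bears a positive formal charge, C2 is bonded to N7 and to the fluorophenyl ring, and Br4 stands alone as bromide. The hydroxyl group and the carbon that bears the fluorophenyl and piperidine rings appear unchanged on both sides. Two neutral molecules stand on the left, a cation and an anion on the right.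

What happens here is a displacement of halide from an alkyl halide by the ring nitrogen of a pyridine-type ring.

How high is the saddle point between reactants and products? In which kind of energy is that height given? From where is it counted?

Take the height first. Throughout, gas-phase electronic energy is meant, measured from the separated molecules, if nothing else is said. The source of energies and structures is OrbMol v2, which is a neural network potential. This step has a barrier of 23.8 kcal/mol, in electronic energy, above the isolated molecules. One initial conformer lies behind the barrier.

Electronic energy is the bare kind. What becomes of the height in free energy? In the treatment of low modes after Grimme, each vibration's entropy lies between that of a harmonic oscillator and that of a free rotor, the softer vibrations standing closer to the rotor, while zero-point energy and enthalpy stay harmonic. The same saddle point now carries a barrier of 38.8 kcal/mol, in free energy (298 K, 1 atm, low modes treated after Grimme), above the separate molecules. In free energy, the barrier counted from the separated molecules stands 15.0 kcal/mol higher than in electronic energy.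

Now the count itself. The separated molecules are one zero for the two partners. What becomes of the height when the two partners are taken together, at the minimum that they form? The saddle point then carries a barrier of 32.7 kcal/mol, in electronic energy, above the partners' complex. The electronic barrier is 8.9 kcal/mol higher from the partners' complex than from the isolated molecules. The free-energy figure for the same saddle point is a barrier of 33.9 kcal/mol, in free energy, above the partners' complex. The potential was fitted to ωB97M-V with def2-TZVPD.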